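Start with what the drawing holds: `CC(C)O[C-:9]([C:3](C)=[CH2:4])[N+:1](C)=[CH2:8]>>CC(C)O[C:9]1=[C:3](C)[CH2:4][CH2:8][N:1]1C`. C8 is a methylene end, double-bonded to N1, and N1 also bears a methyl group and the formal positive charge. C4 is a methylene end too, double-bonded to C3, and C3 bears a methyl group. C9 stands between N1 and C3, with an isopropoxy group and the formal negative charge. As drawn, from left to right, this step is a 1,5-electrocyclisation of a C-vinyl azomethine ylide. One bond forms, C8-C4. The product holds a five-membered ring. C9-C3 rises to a double bond, N1-C8 drops to a single bond, and C3-C4 drops to a single bond as well.

By bond order is meant the Wiberg bond order in the IAO basis, by charge the IAO charge, at B3LYP-D3(BJ)/def2-SVP. What has to be known at the saddle point? How close have C8 and C4 come? The optimised structure has C8-C4 at 2.51 Å at the transition state and a C8-C4 bond order of 0.41. For comparison, the finished bond has C8-C4 at 1.54 Å at the product end of the path. How much of the new bond does that amount to? C8-C4 has covered 28% of the way to its product bond order at the transition state. And the three bonds that shift their order? The same structure has a C9-C3 bond order of 1.39, an N1-C8 bond order of 1.28 and a C3-C4 bond order of 1.45. Where on the way from reactant to product does this place the saddle point? This is an early transition state. Is there any intermediate stop on the way? The path runs in one stage.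

How high is the climb? The level is PBE0-D3(BJ)/def2-SVP//B3LYP-D3(BJ)/def2-SVP in the gas phase, the energies are given in free energy (harmonic, 1 M) and a barrier is counted from the minimum at the reactant end of the path, unless something else is named. The calculation gives a barrier that comes to 3.3 kcal/mol above the minimum at the reactant end of the path, in free energy (harmonic, 1 M) at PBE0-D3(BJ)/def2-SVP//B3LYP-D3(BJ)/def2-SVP in the gas phase. How much of that number hangs on the functional and the basis set? In the calculation, one set of structures, the saddle point and the minima on both sides as optimised at B3LYP-D3(BJ)/def2-SVP, gives a barrier in free energy (harmonic, 1 M) above the minimum at the reactant end of the path in the gas phase of 4.5 kcal/mol at B3LYP-D3(BJ)/def2-SVP, 3.8 kcal/mol at PBE0-D3(BJ)/def2-TZVP, 3.9 kcal/mol at ωB97X-D/def2-SVP, 4.7 kcal/mol at ωB97X-D/def2-TZVP and 3.3 kcal/mol at PBE0-D3(BJ)/def2-SVP. Does a continuum medium move it? Going from the gas phase to the SMD (solvation model based on density) continuum model of acetonitrile at B3LYP-D3(BJ)/def2-SVP, in electronic energy, moves the barrier, counted from the reactant at its lowest located minimum, by 0.8 kcal/mol: the two values count as about the same. Where does the step end? The path closes with a -50.9 kcal/mol reaction energy between the minima at the two ends of the path, in free energy (harmonic, 1 M) at PBE0-D3(BJ)/def2-SVP//B3LYP-D3(BJ)/def2-SVP in the gas phase.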